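I start with what is drawn. The methyl member is `C[CH2:1][C@H:7](C#N)[O:3][CH:2]=[O:6]`, and its partner in the pair is `N#C[C@H:7]([CH2:1]C(F)(F)F)[O:3][CH:2]=[O:6]`. In both, C7 carries a cyano group and the ester oxygen O3. O3 links C7 to C2, and C2 carries O6 by a double bond. C1 is the neighbour of C7. It holds H1 and the group that varies: methyl in one member, trifluoromethyl in the other. I commit to that as the one change, and it sits on an atom that loses a bond.

Now the step as drawn: `C[CH2:1][C@H:7](C#N)[O:3][CH:2]=[O:6]>>C/[CH:1]=[CH:7]\C#N.[O:3]=[CH:2][OH:6]`. H1-C1 breaks, H1-O6 forms and C7-O3 breaks. C1-C7 rises to a double bond, O3-C2 rises to a double bond, and C2-O6 drops to a single bond. At the transition state the reacting atoms form a ring of six atoms.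

From these structures the forecaster reasoned that the cyano group on C7 would discourage positive charge on that carbon. It expected the hydrogen transfer to run ahead, with negative charge gathering on C1. The forecaster thought that the inductive pull of a trifluoromethyl group would make H1 easier to remove and would stabilise that charge. A methyl group should resist such charge slightly, though it should give the more stable alkene. The forecaster judged that the effect on H1 would weigh more than the alkene. It concluded that the trifluoromethyl member would have the lower barrier, and it guessed a figure for the gap.

I read energies this way: unless the sentence names something else, read every energy as electronic energy at ωB97M-V/def2-TZVP on geometries from B3LYP-D3(BJ)/def2-SVP in the gas phase and every barrier as measured from the reactant at its lowest located minimum. As to the ordering of the pair, the blind forecast that the trifluoromethyl member would have the lower barrier holds: the barrier in electronic energy above the reactant at its lowest located minimum at ωB97M-V/def2-TZVP//B3LYP-D3(BJ)/def2-SVP in the gas phase for the trifluoromethyl member, 52.8 kcal/mol, is lower than that for the methyl member, 54.4 kcal/mol. In the calculation, the barrier in electronic energy above the reactant at its lowest located minimum at ωB97M-V/def2-TZVP//B3LYP-D3(BJ)/def2-SVP in the gas phase of the methyl member lies 1.6 kcal/mol above that of the trifluoromethyl member. The blind forecast of 2.0 kcal/mol for the gap by which the trifluoromethyl member would lie below the other, both barriers taken in electronic energy above the reactant at its lowest located minimum at ωB97M-V/def2-TZVP//B3LYP-D3(BJ)/def2-SVP in the gas phase, came out 0.4 kcal/mol too large, which counts as a hit. I also set a second pair of barriers beside these: the barrier in electronic energy above the reactant at its lowest located minimum at B3LYP-D3(BJ)/def2-SVP in the gas phase for the trifluoromethyl member, 47.6 kcal/mol, and that for the methyl member, 48.0 kcal/mol, are about the same.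

Now I look inside each transition state. By bond order is meant the Wiberg bond order in the IAO basis, by charge the IAO charge, at B3LYP-D3(BJ)/def2-SVP. The varied group stands on C1. The bond I ask about next is H1-C1, with H1-O6 beside it. At the transition state of the trifluoromethyl member, H1-C1 and H1-O6 are about equally far along. Across the pair, the two members are about the same in the mean share of their change in bond order that the three forming and breaking bonds have made, the charge on H1 and the charge on C7, all at the transition state. The transition state is central in both members.

How evenly do the bonds change? The synchronicity at the transition state of the trifluoromethyl member, 0.98, is larger than that at the transition state of the methyl member, 0.90.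

I take the charges atom by atom. At C1, the charge on C1 at the transition state of the methyl member, -0.29 e, is more positive than that at the transition state of the trifluoromethyl member, -0.39 e. At O6, the charge on O6 at the transition state of the methyl member, -0.45 e, is more negative than that at the transition state of the trifluoromethyl member, -0.42 e.

Where does the step end? The reaction energy in electronic energy between the separate, relaxed molecules of the two sides at ωB97M-V/def2-TZVP//B3LYP-D3(BJ)/def2-SVP in the gas phase for the methyl member, 10.5 kcal/mol, is lower than that for the trifluoromethyl member, 17.1 kcal/mol.

Back at the transition state, I turn to the atom that parts from C7. At O3, the charge on O3 at the transition state of the methyl member, -0.45 e, is more negative than that at the transition state of the trifluoromethyl member, -0.40 e.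

Does the charge on O3 go along with the barrier here?

In this pair the lower barrier in electronic energy above the reactant at its lowest located minimum at ωB97M-V/def2-TZVP//B3LYP-D3(BJ)/def2-SVP in the gas phase goes with the less negative charge on O3 at the transition state.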